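The forecaster thought first of two carbon groups trading places over a bond that stays. To the forecaster, the epoxide carbon and the enol-bearing carbon would both bridge the same pair of atoms at the saddle point. The forecaster reasoned that the enol carbon would bridge almost evenly between the atom it leaves and the atom it joins. It reasoned that the two sides should lie near each other in energy, since a small ether ring is traded for another small one. The forecaster concluded that the forming bond to the enol carbon should be slightly the longer of the two, and that the transition state should be central. On the barrier, the forecaster argued that a four-centre swap of two carbon groups should cost a good deal, since no lone pair would take a direct part in the bond changes.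

Now the structures themselves. The reactant is `[H]/N=[C:6](/[C:7](=C)O)[CH:5]1O[CH2:3]1`. C5 and C3 sit with one oxygen in a three-membered ring, and C5 carries the imine carbon C6. C6 in turn carries C7, the carbon that bears the hydroxyl group and the terminal methylene. The product is `[H]/N=[C:6]1\[CH2:3]O[CH:5]1[C:7](=C)O`. There the ring has four members: C6, C3, the oxygen and C5, with the imine nitrogen outside the ring on C6 and the enol group on C5. Four bonds differ between the two drawings. C5-C7 forms and C3-C6 forms. C5-C3 breaks and C6-C7 breaks. The four reacting atoms make a ring of four at the transition state.

What does the saddle point look like? The geometry shows C5-C7 at 2.55 Å and C3-C6 at 2.38 Å and C5-C3 at 2.24 Å and C6-C7 at 1.49 Å at the transition state. For the electronic side a convention is needed: the charges are IAO charges and the bond orders are of Wiberg's kind, in the IAO basis, at B3LYP-D3(BJ)/def2-SVP on the data set's geometries. On the epoxide carbon-carbon bond, C5-C3 stands at 95% of its change in bond order at the transition state. On the bond that attaches C3 to the imine carbon, C3-C6 stands at 24% of its change in bond order. The enol carbon is the other migrating group: C6-C7 stands at 2% of its change in bond order, and C5-C7 stands at 1% of its change in bond order. The bond orders say the same thing in absolute terms, with C6-C7 with a bond order of 1.00 and C5-C7 with a bond order of 0.01. Averaged over the set, the four forming and breaking bonds have made 31% of their change in bond order on average. The calculation also gives a synchronicity of 0.30 at the transition state. The opened ring carbons carry opposite signs, with a charge of -0.43 e on C3 at the transition state and a charge of 0.26 e on C5.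

How high is the saddle point? On the convention for the energies: barriers are counted from the reactant as the data set optimised it on its own; unless something else is named they are given in electronic energy, in the gas phase, at B3LYP-D3/TZVP. The RGD1 data set gives the energies, at B3LYP-D3/TZVP; ours, on the set's geometries, are the bond orders and charges, at B3LYP-D3(BJ)/def2-SVP; the set assigned the saddle point to this reaction with a trained classifier, and it reports no path followed from it at a DFT level. The calculation gives a barrier of 71.2 kcal/mol in electronic energy at B3LYP-D3/TZVP in the gas phase (above the reactant as the data set optimised it on its own). Between the two sides it gives a 0.6 kcal/mol reaction energy in electronic energy at B3LYP-D3/TZVP in the gas phase (between the molecules of the two sides, each as the data set optimised it on its own). For the way back it gives a reverse barrier of 70.6 kcal/mol in electronic energy at B3LYP-D3/TZVP in the gas phase (above the product as the data set optimised it on its own).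

That leaves the verdicts, item by item. On the barrier: the blind forecast of 45.0 kcal/mol for the barrier in electronic energy at B3LYP-D3/TZVP in the gas phase (above the reactant as the data set optimised it on its own) was 26.2 kcal/mol too low. On the forming bond to the enol carbon: the blind forecast of 2.15 Å for C5-C7 at the transition state was 0.40 Å too short. On the breaking bond to the enol carbon: the forecast of 1.95 Å for C6-C7 was 0.46 Å too long. On the position of the saddle point: the blind forecast that the transition state would be central does not hold: the transition state is early.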